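Note to self, start from the drawing: `CC(C)(c1ccncc1)[C:7]#[CH:9].C[S:4][OH:2]>>CC(C)(c1ccncc1)[C:7](=[CH2:9])[S@@:4](C)=[O:2]`. On the alkyne, C7 carries a carbon with two methyl groups and a pyridine ring on it, and C9 is the end carbon, which has its own hydrogen. Partner A is `[CH:9]#[C:7]C(C)(C)c1ccncc1`, which bears C7 and C9, and partner B is `C[S:4][OH:2]`, which bears O2, S4 and H2. In partner B, S4 carries a methyl group and O2, and O2 carries H2.

Now the bookkeeping. H2 has to leave O2 and end up on C9, so O2-H2 breaks and C9-H2 forms. C7-S4 forms as well, which puts the sulfur on the inner alkyne carbon, right next to the carbon with the two methyl groups. C9-C7 is drawn triple on the left and double on the right, and the sulfur-oxygen bond is drawn single on the left and double on the right. As drawn, from left to right, this step is a syn addition of a sulfenic acid to an alkyne over five centres, giving the vinyl sulfoxide.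

Questions to carry along: is there an intermediate between the two sides, or does everything happen at one saddle point? How long are the three bonds there, and how far has each one come? Which partner gives electrons? How high is the barrier, and where does the step end?

The path runs in one stage. Partner B starts with O2-H2 measuring 0.98 Å at the reactant end of the path. The saddle point shows C9-H2 at 1.46 Å and C7-S4 at 2.38 Å and O2-H2 at 1.15 Å at the transition state. The drawn product side has C9-H2 measuring 1.10 Å at the product end of the path and C7-S4 measuring 1.85 Å.

Next, how far each bond has come. For this part, by bond order is meant the Wiberg bond order in the IAO basis, by charge the IAO charge, at B3LYP-D3(BJ)/def2-SVP. Taking the hydrogen's two bonds, C9-H2 has made 37% of its change in bond order at the transition state, and O2-H2 has made 38% of its change in bond order. At the transition state, O2-H2 and C9-H2 are about equally far along. Along the path O2-H2 and C9-H2 change together. On the sulfur side, C7-S4 has made 47% of its change in bond order at the transition state. The bond order of C9-H2 at the transition state, 0.36, and that of C7-S4, 0.39, are about the same. Over the whole set, the three forming and breaking bonds have made 41% of their change in bond order on average at the transition state, and the transition state is central.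

So which partner gives electrons? Partner B has given up 0.17 e of charge at the transition state, and partner A has taken up 0.17 e of charge at the transition state.

Now the energies. Read every energy as free energy (low modes after Grimme, 1 M) at ωB97M-V/def2-TZVP on geometries from B3LYP-D3(BJ)/def2-SVP in the gas phase unless the sentence names something else, and every barrier as measured from the separated molecules. Getting to the saddle point takes a 20.8 kcal/mol barrier in free energy (low modes after Grimme, 1 M) above the separated molecules at ωB97M-V/def2-TZVP//B3LYP-D3(BJ)/def2-SVP in the gas phase. What happens to the climb once the gas phase is swapped out? At B3LYP-D3(BJ)/def2-SVP, in electronic energy, the SMD (solvation model based on density) continuum model of acetonitrile in place of the gas phase raises the barrier, counted from the separated molecules, by 3.3 kcal/mol. For the other solvent, at B3LYP-D3(BJ)/def2-SVP, in electronic energy, the SMD (solvation model based on density) continuum model of toluene in place of the gas phase raises the barrier, counted from the separated molecules, by 2.1 kcal/mol.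

Last, where the step ends: the calculation puts it at a -15.3 kcal/mol reaction energy in free energy (low modes after Grimme, 1 M) between the separate, relaxed molecules of the two sides at ωB97M-V/def2-TZVP//B3LYP-D3(BJ)/def2-SVP in the gas phase.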